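Picture yourself beside the forecaster, with nothing but the drawn structures to look at. The forecaster thought at once of a ring of four atoms that would have to hand a hydrogen from oxygen to carbon. The forecaster reasoned that the hydrogen would have to bridge at angles that are anything but linear. It reasoned that the methyl group would be a poor leaving group, with nowhere to spread whatever builds up on its carbon. The forecaster pictured a transition state with much bond breaking, and it thought that bond making would give little back. The forecaster argued that the lone pair of the ring nitrogen next to the reacting carbon should push toward the growing carbonyl group, and that this should take something off the barrier. A very high barrier was what it expected.

What about the geometry? The forecaster reasoned that the methyl carbon would have to be drawn out before it could reach the hydrogen, so the carbon-carbon bond should be strongly stretched. The oxygen-hydrogen bond should be elongated but partly intact, in the forecaster's view. The forecaster concluded that the transition state should be late, because it thought the carbon-carbon cleavage advanced and the carbonyl group largely made.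

Now read the structures yourself. The reactant is `CC1=NN[C:2]([OH:3])([CH3:6])C1`. C2 carries the hydroxyl group, O3 with H3, and the methyl carbon C6. The products are `CC1=NN[C:2](=[O:3])C1` and methane, `[CH4:6]`. Set the two sides next to each other: C2-C6 breaks, O3-H3 breaks, C6-H3 forms, and C2-O3 rises to a double bond. The four reacting atoms, C2, O3, H3 and C6, make up the ring at the saddle point.

What does that ring look like? The calculation gives C6-H3 at 1.58 Å and O3-H3 at 1.15 Å and C2-C6 at 2.29 Å at the transition state. To say how much each bond has changed you need a measure: the charges are IAO charges and the bond orders are of Wiberg's kind, in the IAO basis, at B3LYP-D3(BJ)/def2-SVP on the data set's geometries. On the carbon-carbon bond: C2-C6 has made 72% of its change in bond order at the transition state. On the two bonds to the hydrogen: O3-H3 has made 48% of its change in bond order, and C6-H3 has made 29% of its change in bond order. The calculation also finds that at the transition state, O3-H3 is less advanced than C2-C6. And overall? On average the three forming and breaking bonds stand at 50% of their change in bond order at the transition state. Where does the charge sit? The calculation puts a charge of -0.74 e on C6 and a charge of 0.45 e on C2.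

How high is the barrier? A word on conventions comes before any energy: energies are given in electronic energy at B3LYP-D3/TZVP in the gas phase, unless something else is named, and a barrier is counted from the reactant as the data set optimised it on its own. The RGD1 data set gives the energies, at B3LYP-D3/TZVP; ours, on the set's geometries, are the bond orders and charges, at B3LYP-D3(BJ)/def2-SVP; the set assigned the saddle point to this reaction with a trained classifier, and it reports no path followed from it at a DFT level. For the forward step the calculation gives a barrier in electronic energy at B3LYP-D3/TZVP in the gas phase (above the reactant as the data set optimised it on its own) that comes to 72.7 kcal/mol. Between the two sides it gives a reaction energy in electronic energy at B3LYP-D3/TZVP in the gas phase (between the molecules of the two sides, each as the data set optimised it on its own) that comes to -8.6 kcal/mol. For the way back it gives a reverse barrier in electronic energy at B3LYP-D3/TZVP in the gas phase (above the separate products, each as the data set optimised it on its own) that comes to 81.3 kcal/mol.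

Now you can go through the items one at a time. On the barrier: the blind forecast of 76.0 kcal/mol for the barrier in electronic energy at B3LYP-D3/TZVP in the gas phase (above the reactant as the data set optimised it on its own) lies 3.3 kcal/mol over the calculated value. On the oxygen-hydrogen distance: the blind forecast of 1.30 Å for O3-H3 at the transition state is 0.15 Å longer than the calculated value and counts as a hit. On the carbon-carbon distance: the forecast of 2.15 Å for C2-C6 is 0.14 Å shorter than the calculated value and counts as a hit. On the position of the saddle point: the blind forecast that the transition state would be late does not hold: this is a central transition state.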